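Let us put on the board what the forecaster could see, and what not. It had the two drawn structures, the list of bonds that change, and the word chair for the shape of the transition state. It had no energy, no length and no bond order from the calculation.

The reactant is `C=CCOc1cccc(-c2cccnc2)c1`, and with labels it reads `c1cncc(-c2c[c:9]([O:1][CH2:4][CH:7]=[CH2:11])[cH:10][cH:2][cH:6]2)c1`. An allyl group hangs on the ether oxygen O1 through the methylene carbon C4, then come C7 and the terminal carbon C11. O1 sits on ring carbon C9, and next to C9 stands C10, which carries a hydrogen. The pyridyl ring sits on the carbon opposite C10. The product is `[CH2:4]=[CH:7][CH2:11][C@H:10]1[CH:2]=[CH:6]C(c2cccnc2)=C[C:9]1=[O:1]`. Reading from one drawing to the other, C10-C11 forms and O1-C4 breaks. C9-O1 rises to a double bond, and C4-C7 rises to a double bond, while C7-C11 drops to a single bond. The six atoms O1, C4, C7, C11, C10 and C9 make the ring at the transition state, and C2 and C6 lie outside it.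

Now the reasoning from the structures alone. The forecaster reasoned that the allyl group would migrate from oxygen to the neighbouring ring carbon in a single cyclic shift. It reasoned that the benzene ring would give up its cyclic conjugation as C10 becomes tetrahedral, so that the product should lie above the reactant. The forecaster thought the breaking carbon-oxygen bond should be stretched well along, while the forming carbon-carbon bond should still be fairly long. The forecaster judged that the pyridyl group would leave the barrier close to that of the parent ether without it. The forecaster concluded that the transition state would be central.

We turn to the optimised saddle point and begin with geometry. The new carbon-carbon contact appears with C10-C11 measuring 2.19 Å at the transition state, on its way to C10-C11 measuring 1.57 Å at the product end of the path. The blind forecast of 2.25 Å for C10-C11 at the transition state is 0.06 Å longer than the calculated value and counts as a hit. The ether bond starts with O1-C4 measuring 1.42 Å at the reactant end of the path and reaches O1-C4 measuring 2.12 Å at the transition state. For this second distance, the forecast of 2.10 Å for O1-C4 is 0.02 Å shorter than the calculated value and counts as a hit.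

Lengths tell us where the atoms are; how much bonding remains is another question. A word on definitions: charges are IAO charges and bond orders are Wiberg bond orders in the IAO basis, at B3LYP-D3(BJ)/def2-SVP. In these terms O1-C4 has made 69% of its change in bond order at the transition state, and C10-C11 has made 40% of its change in bond order. Across the pair, the two forming and breaking bonds have made 55% of their change in bond order on average. As to where the saddle point lies on the path, the blind forecast that the transition state would be central holds: this is a central transition state.

What remains is the height of the climb. Our convention: energies are given in electronic energy at ωB97M-V/def2-TZVP//B3LYP-D3(BJ)/def2-SVP in the gas phase, unless something else is named, and a barrier is counted from the minimum at the reactant end of the path. The two ends of the path are separated by a reaction energy in electronic energy between the minima at the two ends of the path at ωB97M-V/def2-TZVP//B3LYP-D3(BJ)/def2-SVP in the gas phase that comes to 10.6 kcal/mol. For the climb itself the calculation finds a barrier of 39.8 kcal/mol in electronic energy above the minimum at the reactant end of the path at ωB97M-V/def2-TZVP//B3LYP-D3(BJ)/def2-SVP in the gas phase. Set against that number, the blind forecast of 33.0 kcal/mol for the barrier in electronic energy above the minimum at the reactant end of the path at ωB97M-V/def2-TZVP//B3LYP-D3(BJ)/def2-SVP in the gas phase lies 6.8 kcal/mol under the calculated value.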